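`C=[C:4](C)[CH:8](N)[CH:3](C)[NH:2]O`

Look at what sits on the reacting atoms. C4 carries a methylene end and a methyl group, and it is joined to C8. C8 bears an amino group and a hydrogen, and it is joined to C3. C3 bears a methyl group and the nitrogen N2, and N2 carries a hydroxyl group and a hydrogen. Now write the whole change down: `C=[C:4](C)[CH:8](N)[CH:3](C)[NH:2]O>>C/[CH:3]=[CH:8]/N.C=[C:4](C)[NH:2]O`. What has to happen to get from left to right? N2-C4 forms, C8-C4 breaks, C3-N2 breaks, and C8-C3 rises to a double bond. You can read the outcome straight off the two sides: the nitrogen has moved from C3 to C4, and one molecule has become two. One fragment holds the amino group on C8 at the new double bond, and the other holds N2 on C4 beside the methylene end. N2, C3, C8 and C4 are the reacting atoms, and at the transition state they form a ring of four atoms.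

What would you predict with only this in front of you? The forecaster reasoned that a cyclic shift through four atoms would be electronically unfavourable. It expected the lone pair on N2 and the amino group on C8 to help somewhat. The forecaster reasoned that N2 would use its lone pair to approach C4 while C3-N2 stayed largely intact. It expected C3-N2 to lengthen decisively only once that contact existed. The forecaster pictured the path as two stages, an addition-like approach of N2 to C4 and then a fragmentation. The forecaster judged that bond making and bond breaking would be roughly balanced at the saddle, and it reasoned that the transition state would be central.

Now turn to the calculation, and take two conventions along. What follows is electronic energy at B3LYP-D3(BJ)/def2-SVP in the gas phase wherever nothing else is named, with each barrier counted from the minimum at the reactant end of the path. By bond order is meant the Wiberg bond order in the IAO basis.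

Keep your eye on three distances: the new bond N2-C4 and the two bonds C8-C4 and C3-N2. Where do they stand at a point on the way up? At 24% of the stretch of the path in which the bonds change the electronic energy at B3LYP-D3(BJ)/def2-SVP in the gas phase is 61.5 kcal/mol above the minimum at the reactant end of the path, with N2-C4 at 1.79 Å (bond order 0.42), C8-C4 at 1.63 Å (0.89), C3-N2 at 1.51 Å (0.92).

Next, the top of the path. Where does the transition state lie? The transition state comes at 60% of the stretch of the path in which the bonds change. And what do the same three bonds look like at that place? At 60% of the stretch of the path in which the bonds change the electronic energy at B3LYP-D3(BJ)/def2-SVP in the gas phase is 77.9 kcal/mol above the minimum at the reactant end of the path, with N2-C4 at 1.52 Å (bond order 0.88), C8-C4 at 2.11 Å (0.39), C3-N2 at 1.68 Å (0.69). How high is this saddle, then? The calculation gives a barrier in electronic energy above the minimum at the reactant end of the path at B3LYP-D3(BJ)/def2-SVP in the gas phase that comes to 77.9 kcal/mol. Beside it stands a barrier in electronic energy above the minimum at the reactant end of the path at ωB97M-V/def2-TZVP//B3LYP-D3(BJ)/def2-SVP in the gas phase that comes to 81.7 kcal/mol. On the height of the climb, the blind forecast of 52.0 kcal/mol for the barrier in electronic energy above the minimum at the reactant end of the path at B3LYP-D3(BJ)/def2-SVP in the gas phase came out 25.9 kcal/mol too low. The blind forecast that the transition state would be central holds: judged by how far the bond changes have come, the transition state is central. Now compare the bonds at the saddle, pair by pair. N2-C4 is further along than C8-C4 at the transition state. At the transition state, C3-N2 is less advanced than N2-C4. So, against the forecast of a rough balance at the saddle, the new bond N2-C4 runs ahead of each breaking bond.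

Do the bonds change together or one after the other? Take the three bonds one at a time. N2-C4 reaches half of its change at 31% of the stretch of the path in which the bonds change, C8-C4 reaches half of its change at 53% of that stretch, and C3-N2 reaches half of its change at 70% of that stretch. Along the path N2-C4 changes before C8-C4. At the nitrogen, the blind forecast that N2-C4 would change before C3-N2 along the path holds: along the path C3-N2 lags behind N2-C4. The forecast that the path would run in two stages does not hold: along the path the bonds change in one stage.

Now go past the saddle and read the same three bonds once more. At 98% of the stretch of the path in which the bonds change the electronic energy at B3LYP-D3(BJ)/def2-SVP in the gas phase is 48.4 kcal/mol above the minimum at the reactant end of the path, with N2-C4 at 1.44 Å (bond order 1.01), C8-C4 at 2.58 Å (0.03), C3-N2 at 2.19 Å (0.08). At 98% of that stretch the path is not yet at its end: the energy there lies 41.2 kcal/mol above the minimum at the product end of the path. The calculation closes with a reaction energy in electronic energy between the minima at the two ends of the path at B3LYP-D3(BJ)/def2-SVP in the gas phase that comes to 7.2 kcal/mol.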